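Notes to self on the cyano shift in `CC(=O)NN(C)C#N`, going to `CN1NC1(C)OC#N`. The forecaster could see the two drawn structures, the list of bonds that change, and the level and medium that were asked for. It could see no energy, no length and no bond order from the calculation.

What the drawings say. The labelled reaction is `C[C:8](N[N:1](C)[C:3]#N)=[O:7]>>C[C:8]1([O:7][C:3]#N)N[N:1]1C`. The cyano group sits on N1, which also carries a methyl group. N1 is joined through the other nitrogen to the carbonyl carbon C8, and C8 carries a methyl group and O7. In the product the cyano carbon C3 is on O7. N1-C8 forms, C3-O7 forms, N1-C3 breaks. The product has a ring of three atoms as drawn: C8 and the two nitrogens. C8-O7 drops to a single bond.

Now the forecast. The forecaster pictured a cyano group handed from nitrogen to oxygen while N1 closes onto C8. The forecaster reasoned that conjugation of the carbonyl group with its neighbouring nitrogen would be given up, and that the conjugation of N1 with the cyano group would go as well. It reasoned that the small ring of the product should make the product much less stable than the reactant. The forecaster argued that a four-centre arrangement should be costly in itself, since O7 would have to approach C3 from the side while N1-C3 stretches. From all this it expected a high barrier. The forecaster inferred that the transition state should look like the product, since the product was thought to lie so high. It therefore expected a stretched N1-C3 and a C3-O7 contact that would still be long.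

On to the calculation, geometry to begin with. At the saddle point the reacting atoms form a ring of four atoms. The breaking bond starts with N1-C3 at 1.34 Å at the reactant end of the path. The optimised saddle point has N1-C3 at 1.56 Å at the transition state. The forecast of 1.85 Å for N1-C3 came out 0.29 Å too long. The new bond to oxygen comes next, and the same structure shows C3-O7 at 1.60 Å. For this distance, the forecast of 1.80 Å for C3-O7 came out 0.20 Å too long. For reference, the path finishes with C3-O7 at 1.29 Å at the product end of the path. The ring-closing contact stands as N1-C8 at 1.49 Å at the transition state.

How far has each bond come? A convention is needed here: the bond orders are of Wiberg's kind, in the IAO basis and the charges are IAO charges, at B3LYP-D3(BJ)/def2-SVP. By that count, N1-C8 has made 79% of its change in bond order at the transition state. Then C3-O7 has made 54% of its change in bond order, and N1-C3 has made 37% of its change in bond order. Over the set, the three forming and breaking bonds have made 57% of their change in bond order on average. As for the sequence, along the path N1-C8 changes before C3-O7, and along the path N1-C3 lags behind N1-C8. Also worth noting down: the path runs in one stage. Now the place of the saddle point on the path. The blind forecast that the transition state would be late does not hold: the transition state is central.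

Energies close these notes. The convention: the level is ωB97M-V/def2-TZVP//B3LYP-D3(BJ)/def2-SVP in the gas phase and the energies are given in electronic energy, unless something else is named; a barrier is counted from the minimum at the reactant end of the path. Between the two ends the calculation gives a reaction energy in electronic energy between the minima at the two ends of the path at ωB97M-V/def2-TZVP//B3LYP-D3(BJ)/def2-SVP in the gas phase that comes to 35.0 kcal/mol. The geometry level itself yields a barrier of 80.5 kcal/mol in electronic energy above the minimum at the reactant end of the path at B3LYP-D3(BJ)/def2-SVP in the gas phase. The climb I want to remember is a barrier of 74.2 kcal/mol in electronic energy above the minimum at the reactant end of the path at ωB97M-V/def2-TZVP//B3LYP-D3(BJ)/def2-SVP in the gas phase. The blind forecast of 52.0 kcal/mol for the barrier in electronic energy above the minimum at the reactant end of the path at ωB97M-V/def2-TZVP//B3LYP-D3(BJ)/def2-SVP in the gas phase came out 22.2 kcal/mol too low.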